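The aldehyde `[O:9]=[CH:8]Cc1ccc(F)cc1` carries at its carbonyl carbon C8 one hydrogen and a methylene link to a fluorophenyl ring, while both ends of the diene `[CH2:1]=[CH:2][CH:5]=[CH2:3]`, C1 and C3, are plain methylene carbons. The reaction as drawn is `[CH2:1]=[CH:2][CH:5]=[CH2:3].Fc1ccc(C[CH:8]=[O:9])cc1>>Fc1ccc(C[C@H:8]2[CH2:1][CH:2]=[CH:5][CH2:3][O:9]2)cc1`. C1 joins C8 and C3 joins O9, so two bonds form and a ring of six atoms closes. The carbon-oxygen double bond C8-O9 drops to a single bond, C2-C5 rises to a double bond, and C1-C2 and C5-C3 drop to single bonds. The second member starts from `[CH2:1]=[CH:2]/[CH:5]=[CH:3]/Cl`, with a chlorine in place of one hydrogen on C3. The varied group stands directly on an atom that gains a bond, the diene carbon bound for O9, and everything else in the two reactions is identical.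

The forecaster reasoned that the aldehyde would be the electron-poor partner and that the diene would supply electron density. The forecaster expected C1-C8 to be ahead of C3-O9 at the transition state, and it reasoned that C3 would carry a partial positive charge. Chlorine on C3 should withdraw through the sigma framework and should donate its lone pair into the pi system. The forecaster argued that this donation would raise the highest occupied orbital of the diene and that the lone pair would steady the charge on C3 directly. The forecaster concluded that the lone-pair help would outweigh the inductive penalty and that the chloro member would have the lower barrier. The forecaster guessed a size for the gap as well.

Here the level is ωB97M-V/def2-TZVP//B3LYP-D3(BJ)/def2-SVP in the gas phase, energies are told in electronic energy and a barrier is measured from the separated molecules, save where something else is named. The direction comes first: the blind forecast that the chloro member would have the lower barrier holds: the barrier in electronic energy above the separated molecules at ωB97M-V/def2-TZVP//B3LYP-D3(BJ)/def2-SVP in the gas phase for the hydrogen member, 24.4 kcal/mol, is higher than that for the chloro member, 22.5 kcal/mol. The blind forecast of 2.0 kcal/mol for the gap by which the chloro member would lie below the other, both barriers taken in electronic energy above the separated molecules at ωB97M-V/def2-TZVP//B3LYP-D3(BJ)/def2-SVP in the gas phase, came out 0.1 kcal/mol too large, which counts as a hit. Going from the hydrogen member to the chloro member, the barrier in electronic energy above the separated molecules at ωB97M-V/def2-TZVP//B3LYP-D3(BJ)/def2-SVP in the gas phase of the chloro member lies 1.9 kcal/mol below that of the hydrogen member.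

The new bond at the varied carbon is the one to ask about next. At the changed carbon, C3-O9 at the transition state of the chloro member, 2.15 Å, is longer than that bond at the transition state of the hydrogen member, 2.06 Å. At the opposite terminus of the diene, C1-C8 at the transition state of the chloro member, 1.93 Å, is shorter than that bond at the transition state of the hydrogen member, 2.02 Å. Bond orders are Wiberg bond orders in the IAO basis and charges are IAO charges, at B3LYP-D3(BJ)/def2-SVP. At the transition state of the chloro member, C3-O9 is less advanced than C1-C8. Placed along the path, the transition state of the hydrogen member is central, and the transition state of the chloro member is early. The two atoms of the new carbon-oxygen bond carry charges as well: the charge on C3 at the transition state of the chloro member, -0.03 e, is more positive than that at the transition state of the hydrogen member, -0.13 e, and the charge on O9 at the transition state of the hydrogen member, -0.46 e, is more positive than that at the transition state of the chloro member, -0.49 e. The forecast of a partial positive charge on C3 does not hold for the IAO charge on that atom itself, which is negative in both members. The two members are about the same in the charge on C1 and the charge on C8, all at the transition state. Where the step ends, the reaction energy in electronic energy between the separate, relaxed molecules of the two sides at ωB97M-V/def2-TZVP//B3LYP-D3(BJ)/def2-SVP in the gas phase for the chloro member, -31.2 kcal/mol, is lower than that for the hydrogen member, -28.5 kcal/mol.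

Does the length of the C1-C8 bond at the transition state go along with the barrier in this pair?

In this pair the lower barrier in electronic energy above the separated molecules at ωB97M-V/def2-TZVP//B3LYP-D3(BJ)/def2-SVP in the gas phase goes with the shorter C1-C8 distance at the transition state.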